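The ring of atoms in which the bonds change has five members at the saddle point of this reaction: `CC(C)/[CH:4]=[S+:3]/[O-:9].Fc1cccc([C:7]#[CH:8])c1>>CC(C)[C@@H:4]1[S:3][O:9][CH:8]=[C:7]1c1cccc(F)c1`. Going round it, the reacting atoms run C4, S3, O9, C8, C7 and back to C4.

What does each partner bring to that ring? `CC(C)/[CH:4]=[S+:3]/[O-:9]` brings three atoms in a row. C4 carries an isopropyl group and one hydrogen and has a double bond to S3. S3 bears a formal positive charge, and O9, bonded to S3 alone, bears a formal negative charge. `[CH:8]#[C:7]c1cccc(F)c1` brings two atoms, the ends of a triple bond: C7 carries the phenyl ring, whose fluorine stands meta to the alkyne, and C8 carries a hydrogen.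

Which atoms have to join? The chain of three has two ends, C4 and O9, and the triple bond has two ends, C7 and C8. As drawn, C4 pairs with the aryl-bearing carbon and O9 with the terminal carbon. C4-C7 forms and O9-C8 forms, and these are the two new bonds of the step.

What happens to the bonds already there? C4-S3 drops to a single bond. C7-C8 drops to a double bond. S3-O9 is drawn single on both sides of the arrow, and the formal charges on S3 and O9 are gone from the drawing of the product.

What stands at the end? `CC(C)[C@@H:4]1[S:3][O:9][CH:8]=[C:7]1c1cccc(F)c1` is a five-membered ring with sulfur bonded directly to oxygen. C4 is now a stereocentre, holding the isopropyl group, a hydrogen, S3 and C7. C7 carries the fluorophenyl ring and has its double bond to C8, and C8 keeps its hydrogen and is bonded to O9.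

How high is the barrier on the way to this ring? Each number in a solvent rests on single points at the gas-phase geometries, in electronic energy at B3LYP-D3(BJ)/def2-SVP, and is set against the gas phase; the barrier is counted from the complex of the two partners; up to 0.5 kcal/mol counts as about the same. For this step the calculation finds a barrier of 17.6 kcal/mol in the gas phase. In the conductor-like model acetonitrile raises the barrier by 1.9 kcal/mol and toluene raises it by 1.0 kcal/mol. In SMD acetonitrile raises the barrier by 1.4 kcal/mol and toluene raises it by 0.6 kcal/mol. The conductor-like model and SMD lie within 0.5 kcal/mol of each other in the barrier, for each solvent.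

By charge is meant the IAO charge. The labelled atoms are C4, S3 and O9 of the chain of three and C7 and C8 of the alkyne: C4-C7 and O9-C8 form, C4-S3 drops to a single bond, C7-C8 drops to a double bond, and S3-O9 is the ring bond drawn single on both sides. Signs aside, the labelled atoms bear 0.48 e less charge at the transition state than at the reactant end of the path. In every 100 steps computed alike whose labelled atoms bear over 0.10 e less charge, signs aside, at the transition state, acetonitrile in the conductor-like model lowers the barrier in 31, raises it in 34 and leaves it about the same in 35: this step belongs to the 34 with the higher barrier; in SMD acetonitrile raises this step's barrier. A basis as small as def2-SVP describes oxidised sulfur poorly. With the geometries unchanged, a better level, ωB97M-V/def2-TZVP, gives this step a gas-phase barrier of 26.3 kcal/mol.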